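What could the forecaster see? The two drawn molecules, the product, the bonds that change, and the question. What it had no sight of: any energy, any length, any bond order from the calculation. I start where it started.

The structures come before anything else. Partner A is `C=CC[N+:1](=[CH2:6])[O-:9]`, which bears N1, C6 and O9, and partner B is `[CH:2]#[C:8]c1ccccn1`, which bears C2 and C8. In partner A the nitrogen N1 carries a formal positive charge and O9 a formal negative one, and C6 is a methylene end with a double bond to N1. An allyl group hangs on N1. In partner B the triple bond runs from the terminal C2 to C8, and C8 carries the pyridyl ring. The product is `C=CC[N:1]1[CH2:6][CH:2]=[C:8](c2ccccn2)[O:9]1`. Its new ring has five members. I read off the changes. C6-C2 forms. O9-C8 forms. C6-N1 drops to a single bond, and C2-C8 drops from a triple to a double bond. The formal charges on N1 and O9 are gone in the product.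

Now the forecaster's line of thought. The forecaster pictured both new bonds closing in a single step. It reasoned that C6 bears no substituent and would be the open, carbon-like end, so that it should seek the terminal carbon C2. The forecaster thought that the oxygen end would pair with C8, where the pyridyl ring could steady whatever character builds up there. The forecaster judged the allyl group a spectator for the electronics. It reasoned that the pyridyl ring should ease the addition somewhat, but that the linear alkyne would have to bend and would therefore cost something. The barrier was expected to be neither trivial nor prohibitive. The forecaster expected the carbon-carbon contact to be the tighter of the two at the saddle point, while the oxygen-carbon contact should trail at a greater distance. The forecaster argued that both contacts would be beyond final bond lengths yet within bonding range, so it guessed a central transition state.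

I move on to the computed saddle point, geometry before energy. The reacting atoms form a ring of five atoms there. The optimised structure has C6-C2 measuring 2.08 Å at the transition state. On that contact, the forecast of 2.18 Å for C6-C2 came out 0.10 Å too long, which counts as a hit. I commit and go to the other contact. The same structure shows O9-C8 measuring 2.33 Å. The forecast of 2.32 Å for O9-C8 came out 0.01 Å too short, which counts as a hit. For scale, the path ends with C6-C2 measuring 1.50 Å at the product end of the path and O9-C8 measuring 1.36 Å.

Which motion carries the system over? The saddle point has a single imaginary frequency of 396i cm-1. Within that mode, of the stretching of the two forming bonds in the imaginary mode, C6-C2 makes up 82%.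

Next question: how high? I need a convention before I quote an energy: unless something else is named, an energy here is a free energy (harmonic, 1 M) at ωB97M-V/def2-TZVP on geometries from B3LYP-D3(BJ)/def2-SVP in the gas phase, and a barrier is counted from the complex of the two partners. I begin with the cost of bending each partner. In the calculation, the 11.4 kcal/mol of electronic energy to distort partner A, the 8.3 kcal/mol of electronic energy to distort partner B and the electronic interaction energy of -16.1 kcal/mol between them add up to the barrier of 3.6 kcal/mol in electronic energy above the separated molecules at B3LYP-D3(BJ)/def2-SVP in the gas phase. Then the quantity that was asked for. The climb comes out as a barrier of 18.4 kcal/mol in free energy (harmonic, 1 M) above the complex of the two partners at ωB97M-V/def2-TZVP//B3LYP-D3(BJ)/def2-SVP in the gas phase. Against this value, the blind forecast of 22.0 kcal/mol for the barrier in free energy (harmonic, 1 M) above the complex of the two partners at ωB97M-V/def2-TZVP//B3LYP-D3(BJ)/def2-SVP in the gas phase came out 3.6 kcal/mol too high. Beyond the saddle point the calculation finds a -41.1 kcal/mol reaction energy in free energy (harmonic, 1 M) between the minima at the two ends of the path at ωB97M-V/def2-TZVP//B3LYP-D3(BJ)/def2-SVP in the gas phase.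

One question is left: where along the path does the saddle point sit? Lengths alone do not tell me how much bonding is there. I need bond orders, and a word on what they mean: charges are IAO charges and bond orders are Wiberg bond orders in the IAO basis, at B3LYP-D3(BJ)/def2-SVP. Bond by bond, C6-C2 stands at 39% of its change in bond order at the transition state, and O9-C8 stands at 20% of its change in bond order. Over both, the two forming bonds have made 29% of their change in bond order on average. As for the position, the blind forecast that the transition state would be central does not hold: the transition state is early.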